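Let us start with what the forecaster has in front of it, and what it lacks. It has the two drawn structures, the list of bonds that change, and the name of the method and medium. It has no geometry, no energy, no bond order. On the board that means `N/[CH:5]=[CH:6]\C[C:4](=O)[CH:2]=O` on the left and `N[CH:5]([CH:2]=O)[CH:6]1C[C:4]1=O` on the right. We read the drawing together. C4 is the ketone carbon and carries the formyl carbon C2. C5 bears the amino group and is doubly bonded to C6, and a methylene group links C6 back to C4. In the product C4-C6 forms, and with the methylene carbon that gives a three-membered ring that still carries the ketone oxygen. C2-C5 forms as well, so the formyl group ends up on the carbon that holds the nitrogen. C4-C2 breaks. C5-C6 drops to a single bond.

Now the reasoning from the structures alone. The forecaster pictured C6 attacking C4 while the formyl group slides over to C5. It reasoned that the amino lone pair pushes electron density toward C6 and steadies positive character at C5. It thought that the formyl carbonyl could carry negative character during the shift, and that the ketone oxygen would take up density as C6 arrives. The forecaster judged that these helpers would still leave a real price for moving three heavy-atom bonds at once in the gas phase, and that is how it reached its figure for the barrier. The forecaster argued that a small-ring ketone without the enamine conjugation should lie above the reactant, and it inferred that the transition state would be late. For the geometry it expected the departing C4-C2 bond to be stretched but still interacting. It expected the incoming C4-C6 bond to be already fairly short on its way to a ring bond.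

We turn to the saddle point itself, where the reacting atoms C4, C6, C5 and C2 make a ring of four. The ring-closing contact comes up at once, and the optimised structure has a C4-C6 distance of 1.53 Å at the transition state. The forecast of 1.95 Å for C4-C6 is 0.42 Å longer than the calculated value. For scale we write next to it a C4-C6 distance of 1.48 Å at the product end of the path. Next on the board is the bond that lets the formyl group go, for which the computed geometry shows a C4-C2 distance of 1.91 Å at the transition state. On this second length, the forecast of 2.05 Å for C4-C2 is 0.14 Å longer than the calculated value and counts as a hit. The remaining contact, formyl carbon to amino carbon, appears with a C2-C5 distance of 2.19 Å.

What moves at the top of the hill? The saddle point carries a single imaginary frequency of 634i cm-1, and of the stretching of the three forming and breaking bonds in the imaginary mode, C4-C2 makes up 62%.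

How far have the bonds come? A convention before we write anything: by bond order is meant the Wiberg bond order in the IAO basis, by charge the IAO charge, at B3LYP-D3(BJ)/def2-SVP. With that settled, C4-C6 stands at 84% of its change in bond order at the transition state, and C4-C2 stands at 53% of its change in bond order. For the third bond, C2-C5 stands at 32% of its change in bond order. Over the set, the three forming and breaking bonds have made 56% of their change in bond order on average. As to where that puts the saddle point between the two ends, the blind forecast that the transition state would be late does not hold: the transition state is central.

That leaves the height. One more convention for the board: energies are given in electronic energy at M06-2X/def2-TZVP//B3LYP-D3(BJ)/def2-SVP in the gas phase, unless something else is named, and a barrier is counted from the minimum at the reactant end of the path. The far end of the path is reached with a 24.5 kcal/mol reaction energy in electronic energy between the minima at the two ends of the path at M06-2X/def2-TZVP//B3LYP-D3(BJ)/def2-SVP in the gas phase. We check two other functionals on the same geometries, and the calculation yields a barrier in electronic energy above the minimum at the reactant end of the path at B3LYP-D3(BJ)/def2-SVP in the gas phase that comes to 76.2 kcal/mol. Beside it we write a barrier in electronic energy above the minimum at the reactant end of the path at ωB97M-V/def2-TZVP//B3LYP-D3(BJ)/def2-SVP in the gas phase that comes to 77.5 kcal/mol. At our reference method the step has a barrier in electronic energy above the minimum at the reactant end of the path at M06-2X/def2-TZVP//B3LYP-D3(BJ)/def2-SVP in the gas phase that comes to 75.7 kcal/mol. Set against that number, the blind forecast of 37.0 kcal/mol for the barrier in electronic energy above the minimum at the reactant end of the path at M06-2X/def2-TZVP//B3LYP-D3(BJ)/def2-SVP in the gas phase lies 38.7 kcal/mol under the calculated value.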